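Shown `CC(C)/[CH:4]=[S+:8]/[O-:9].NC(=O)[CH:6]=[CH2:1]>>CC(C)[C@H:4]1[S:8][O:9][CH2:1][C@H:6]1C(N)=O`, the forecaster thought that the two ends of the three-atom chain on the left would close onto the two alkene carbons in a single transition state. The step drawn here, read from left to right, is a 1,3-dipolar cycloaddition of a sulfine (a thiocarbonyl oxide) to an alkene. Partner A is `CC(C)/[CH:4]=[S+:8]/[O-:9]`, which bears C4, S8 and O9, and partner B is `[CH2:1]=[CH:6]C(N)=O`, which bears C1 and C6. The drawing fixes what can be read from it directly. C4 carries the isopropyl group and C6 carries the amide group. C4-C6 and O9-C1 are the two new bonds, and the product is a five-membered ring of C4, S8, O9, C1 and C6.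

What should those two bonds look like at the top of the path? The forecaster reasoned that the amide group would draw electrons from the alkene. It expected the sulfine oxygen to be the nucleophilic terminus and to attack the terminal carbon C1. The forecaster judged that O9-C1 should therefore be the shorter of the two forming bonds at the saddle point. It reasoned that C4-C6 would be the longer one because it would join the two substituted carbons.

How high should the path climb? The forecaster judged partner A a weak dipole and partner B a moderate acceptor. It expected the loss of translational and rotational freedom to add to the electronic barrier. And how far along the path should the saddle point lie? The forecaster expected both forming bonds to remain stretched relative to the product. It concluded that the transition state would be central.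

All of that has to be tested against the calculation, one item at a time. Does anything stand between the two ends of the path? Along the path the bonds change in one stage, and the saddle point has a single imaginary frequency of 431i cm-1.

What has to be known next is the length of each forming bond. The optimised saddle point has a C4-C6 distance of 2.30 Å at the transition state, with a C4-C6 distance of 1.55 Å at the product end of the path for comparison. The blind forecast of 2.30 Å for C4-C6 at the transition state is exactly the calculated value and counts as a hit. The same question goes to the other bond. Here the calculation has an O9-C1 distance of 2.03 Å, and the path ends with an O9-C1 distance of 1.43 Å at the product end of the path. The blind forecast of 2.08 Å for O9-C1 at the transition state is 0.05 Å longer than the calculated value and counts as a hit.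

How is the motion across the saddle shared out? C4-C6 makes up 48% of the stretching of the two forming bonds in the imaginary mode, and O9-C1 makes up 52% of the stretching of the two forming bonds in the imaginary mode.

A length leaves open how much bonding it carries, and that needs a further quantity. The charges are IAO charges and the bond orders are of Wiberg's kind, in the IAO basis, at B3LYP-D3(BJ)/def2-SVP. On that scale the saddle point has a C4-C6 bond order of 0.33 at the transition state and an O9-C1 bond order of 0.40. The bonds that were there already stand at a C4-S8 bond order of 1.33, a C6-C1 bond order of 1.47 and an S8-O9 bond order of 1.11. How far is that along the way to the product? C4-C6 has made 34% of its change in bond order, and O9-C1 has made 41% of its change in bond order. On average the two forming bonds stand at 37% of their change in bond order, with a synchronicity of 0.91 at the transition state. On where the saddle point lies, the blind forecast that the transition state would be central does not hold: the saddle point is early.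

What do the frontier orbitals of the separate molecules offer? Partner A has the HOMO of partner A at -6.7 eV at B3LYP-D3(BJ)/def2-SVP and the LUMO of partner A at -1.9 eV at B3LYP-D3(BJ)/def2-SVP. Partner B has the HOMO of partner B at -6.9 eV at B3LYP-D3(BJ)/def2-SVP and the LUMO of partner B at -1.2 eV at B3LYP-D3(BJ)/def2-SVP. The gap from the HOMO of partner A to the LUMO of partner B at B3LYP-D3(BJ)/def2-SVP, 5.5 eV, is larger than the gap from the HOMO of partner B to the LUMO of partner A at B3LYP-D3(BJ)/def2-SVP, 5.0 eV.

That leaves the energies, and the convention for them has to be named. What follows is free energy (low modes after Grimme, 1 M) at B3LYP-D3(BJ)/def2-TZVP on geometries from B3LYP-D3(BJ)/def2-SVP in the gas phase wherever nothing else is named, with each barrier counted from the separated molecules. Is the ring worth the climb at all? The calculation arrives at a reaction energy in free energy (low modes after Grimme, 1 M) between the separate, relaxed molecules of the two sides at B3LYP-D3(BJ)/def2-TZVP//B3LYP-D3(BJ)/def2-SVP in the gas phase that comes to -9.0 kcal/mol. Does the surrounding medium matter? Going from the gas phase to the SMD (solvation model based on density) continuum model of toluene at B3LYP-D3(BJ)/def2-SVP, in electronic energy, raises the barrier, counted from the separated molecules, by 2.1 kcal/mol. Next, going from the gas phase to the SMD (solvation model based on density) continuum model of acetonitrile at B3LYP-D3(BJ)/def2-SVP, in electronic energy, raises the barrier, counted from the separated molecules, by 3.3 kcal/mol.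

Last comes the height itself, and a sceptic asks how much of it hangs on the method. With the saddle point and the minima on both sides kept as optimised at B3LYP-D3(BJ)/def2-SVP, the barrier in free energy (low modes after Grimme, 1 M) above the separated molecules in the gas phase comes to 18.4 kcal/mol at B3LYP-D3(BJ)/def2-SVP, 23.6 kcal/mol at M06-2X/6-311+G(d,p), 21.6 kcal/mol at M06-2X/6-31G(d), 18.1 kcal/mol at PBE0-D3(BJ)/def2-SVP and 27.9 kcal/mol at B3LYP-D3(BJ)/def2-TZVP. The blind forecast of 23.0 kcal/mol for the barrier in free energy (low modes after Grimme, 1 M) above the separated molecules at B3LYP-D3(BJ)/def2-TZVP//B3LYP-D3(BJ)/def2-SVP in the gas phase lies 4.9 kcal/mol under the calculated value.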